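Take the two molecules as drawn. In `COC(=O)[CH:4]=[N+:6]=[N-:8]` the carbon C4 carries one hydrogen and an ester group, and it is bonded to N6, the central nitrogen of the diazo unit. N6 bears the positive formal charge, and the terminal N8 bears the negative one. In `COC(=O)CC[C:7]#[CH:3]` the alkyne end C3 carries one hydrogen, while C7 carries a chain of two methylene groups that ends in another ester group.

Side by side, the reaction reads `COC(=O)[CH:4]=[N+:6]=[N-:8].COC(=O)CC[C:7]#[CH:3]>>COC(=O)CC[C:7]1=[CH:3][N:8]=[N:6][C@H:4]1C(=O)OC`. Two bonds form, C4-C7 and N8-C3. C4-N6 drops to a single bond. C7-C3 is drawn triple on the left and double on the right. The product holds a ring of five atoms: C4, N6, N8, C3 and C7.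

As drawn, from left to right, this step is a 1,3-dipolar cycloaddition of a diazo compound to an alkyne.

Where does the geometry of this step come from? The saddle point and the minima on both sides were optimised at B3LYP-D3(BJ)/def2-SVP, and at the saddle point the reacting atoms form a ring of five atoms. Every other level in this text is a single point on those geometries.

What does going to each of those levels do to the barrier, and in which direction? Unless something else is named, barriers are counted from the separated molecules and given in electronic energy, in the gas phase, at B3LYP-D3(BJ)/def2-SVP. Two of the other levels share a functional and differ in basis set, and they come up now. For the first of them, in electronic energy in the gas phase, the change from B3LYP-D3(BJ)/def2-SVP to M06-2X/6-311+G(d,p)//B3LYP-D3(BJ)/def2-SVP raises the barrier, counted from the separated molecules, by 6.1 kcal/mol. For the second, in electronic energy in the gas phase, the change from B3LYP-D3(BJ)/def2-SVP to M06-2X/def2-TZVP//B3LYP-D3(BJ)/def2-SVP raises the barrier, counted from the separated molecules, by 8.8 kcal/mol. The remaining two levels each carry a functional of their own. With the third single point, in electronic energy in the gas phase, the change from B3LYP-D3(BJ)/def2-SVP to PBE0-D3(BJ)/def2-TZVP//B3LYP-D3(BJ)/def2-SVP raises the barrier, counted from the separated molecules, by 4.9 kcal/mol. With the fourth, in electronic energy in the gas phase, the change from B3LYP-D3(BJ)/def2-SVP to ωB97X-D/def2-SVP//B3LYP-D3(BJ)/def2-SVP raises the barrier, counted from the separated molecules, by 4.3 kcal/mol.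

How high is the barrier itself at each level? The starting figure, from the geometry's own level, is a barrier of 12.8 kcal/mol above the separated molecules, in electronic energy at B3LYP-D3(BJ)/def2-SVP in the gas phase. The first single point comes to a barrier of 18.9 kcal/mol above the separated molecules, in electronic energy at M06-2X/6-311+G(d,p)//B3LYP-D3(BJ)/def2-SVP in the gas phase. The second comes to a barrier of 21.6 kcal/mol above the separated molecules, in electronic energy at M06-2X/def2-TZVP//B3LYP-D3(BJ)/def2-SVP in the gas phase. The third has a barrier of 17.7 kcal/mol above the separated molecules, in electronic energy at PBE0-D3(BJ)/def2-TZVP//B3LYP-D3(BJ)/def2-SVP in the gas phase. The fourth has a barrier of 17.1 kcal/mol above the separated molecules, in electronic energy at ωB97X-D/def2-SVP//B3LYP-D3(BJ)/def2-SVP in the gas phase.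

What separates the two sides of the reaction, taken in the same order of levels? The geometry's own level has a -49.2 kcal/mol reaction energy between the separate, relaxed molecules of the two sides, in electronic energy at B3LYP-D3(BJ)/def2-SVP in the gas phase. The first single point has a -47.8 kcal/mol reaction energy between the separate, relaxed molecules of the two sides, in electronic energy at M06-2X/6-311+G(d,p)//B3LYP-D3(BJ)/def2-SVP in the gas phase. The second has a -44.7 kcal/mol reaction energy between the separate, relaxed molecules of the two sides, in electronic energy at M06-2X/def2-TZVP//B3LYP-D3(BJ)/def2-SVP in the gas phase. The third comes to a -51.6 kcal/mol reaction energy between the separate, relaxed molecules of the two sides, in electronic energy at PBE0-D3(BJ)/def2-TZVP//B3LYP-D3(BJ)/def2-SVP in the gas phase. The fourth comes to a -54.5 kcal/mol reaction energy between the separate, relaxed molecules of the two sides, in electronic energy at ωB97X-D/def2-SVP//B3LYP-D3(BJ)/def2-SVP in the gas phase.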